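In `C/[N+:2]([O-:7])=[CH:8]/C#N`, the carbon C8 carries the cyano group and one hydrogen. Next to it stands N2, with a methyl group and the oxygen O7, and the formal charges sit on that pair: plus on N2, minus on O7. In `CC/[CH:5]=[N:1]/C`, the carbon C5 carries an ethyl group and one hydrogen, and its double-bond partner N1 carries a methyl group. The labels pair these atoms off in the step as drawn, `C/[N+:2]([O-:7])=[CH:8]/C#N.CC/[CH:5]=[N:1]/C>>CC[C@H:5]1[O:7][N:2](C)[C@H:8](C#N)[N:1]1C`.

The step drawn here, read from left to right, is a 1,3-dipolar cycloaddition of a nitrone to an imine.

Two bonds form, C8-N1 and O7-C5, and the atoms C5, O7, N2, C8 and N1 close a ring of five. C8-N2 drops to a single bond, and N1-C5 drops to a single bond. The saddle point treated in this case is endo: the ethyl group on C5 points to the side of N2, the middle atom of the dipole.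

The barrier of a saddle point can be quoted as several numbers, all of them correct. What is the height of this one above the two molecules? What happens to that number when the geometries stay as they are and the level of theory changes? And where does the path end?

Any answer needs its terms stated: unless something else is named, an energy here is an electronic energy at ωB97M-V/def2-TZVP on geometries from B3LYP-D3(BJ)/def2-SVP in the gas phase and a barrier is counted from the separated molecules. In those terms the step faces a barrier of 20.3 kcal/mol at ωB97M-V/def2-TZVP//B3LYP-D3(BJ)/def2-SVP in the gas phase, in electronic energy, above the separated molecules.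

That number stands beside others from the same structures. With the saddle point and the minima on both sides kept as optimised at B3LYP-D3(BJ)/def2-SVP, the barrier in electronic energy above the separated molecules in the gas phase comes to 17.5 kcal/mol at B3LYP-D3(BJ)/def2-SVP, 21.0 kcal/mol at M06-2X/def2-TZVP, 20.1 kcal/mol at PBE0-D3(BJ)/def2-TZVP, 21.8 kcal/mol at ωB97X-D/6-311+G(d,p) and 20.3 kcal/mol at ωB97M-V/def2-TZVP.

How far do these levels stand from the one that produced the geometries? In electronic energy in the gas phase, the change from B3LYP-D3(BJ)/def2-SVP to M06-2X/def2-TZVP//B3LYP-D3(BJ)/def2-SVP raises the barrier, counted from the separated molecules, by 3.5 kcal/mol. A second comparison runs the same way: in electronic energy in the gas phase, the change from B3LYP-D3(BJ)/def2-SVP to PBE0-D3(BJ)/def2-TZVP//B3LYP-D3(BJ)/def2-SVP raises the barrier, counted from the separated molecules, by 2.6 kcal/mol. The third comparison concerns the same saddle point: in electronic energy in the gas phase, the change from B3LYP-D3(BJ)/def2-SVP to ωB97X-D/6-311+G(d,p)//B3LYP-D3(BJ)/def2-SVP raises the barrier, counted from the separated molecules, by 4.3 kcal/mol.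

The path ends at `CC[C@H:5]1[O:7][N:2](C)[C@H:8](C#N)[N:1]1C`, where C5 is bonded to O7 and N1, C8 is bonded to N2 and N1, and the ring carries the ethyl group on C5, the cyano group on C8 and methyl groups on N1 and N2. The ring closure leaves C5 and C8 as stereocentres, each with one hydrogen.

The step has a reaction energy of -16.9 kcal/mol at ωB97M-V/def2-TZVP//B3LYP-D3(BJ)/def2-SVP in the gas phase, in electronic energy, between the minima at the two ends of the path. The same path shows a reaction energy of -8.3 kcal/mol at B3LYP-D3(BJ)/def2-SVP in the gas phase, in electronic energy, between the minima at the two ends of the path.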